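`FC(F)(F)[C:4]#[CH:2].C[S:9][OH:5]>>C[S@@:9](/[CH:2]=[CH:4]/C(F)(F)F)=[O:5]`

`COC(=O)c1ccc([C:4]#[CH:2])cc1.C[S:9][OH:5]>>COC(=O)c1ccc(/[CH:4]=[CH:2]/[S@:9](C)=[O:5])cc1`

One class holds both reactions shown: taken from left to right as drawn, either one is a syn addition of a sulfenic acid to an alkyne over five centres, giving the vinyl sulfoxide.

The trifluoromethyl member and the 4-(methoxycarbonyl)phenyl member differ in one group, the one on C4, and that group gives each member its name. On the left-hand side of each reaction stand two molecules: a terminal alkyne, in which C2 carries a hydrogen and C4 carries the group, and a sulfenic acid, in which S9 bears a methyl group and O5, and O5 bears H5. On the right-hand side stands one molecule, the vinyl sulfoxide. The bond changes are identical for both members. C4-H5 forms, and C2-S9 forms. O5-H5 breaks. C4-C2 drops from a triple to a double bond. The sulfur-oxygen bond is drawn single on the left-hand side and double on the right-hand side. The changed group is attached directly to C4, an atom whose bonds change, on both sides of each reaction, and it stands next to C2. Its attached atom is a carbon in both members. In the trifluoromethyl member, that carbon bears three fluorine atoms. In the 4-(methoxycarbonyl)phenyl member, it belongs to a benzene ring, and the methoxycarbonyl group sits on the ring carbon opposite, further off from the atoms whose bonds change.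

The four numbers rest on the structures optimised at B3LYP-D3(BJ)/def2-SVP, on which the harmonic frequencies are computed at the same level; a difference of 1.0 kcal/mol or less is too close to call; above that, the lower reaction energy is the more negative or less positive one; a reaction energy is, for both members, the difference between the separate, relaxed molecules of the two sides, left-hand side subtracted from right-hand side; the level B3LYP-D3(BJ)/def2-SVP and the gas phase are common to the four reaction energies; in the zero-point-corrected energy each molecule's electronic energy is raised by the zero-point energy of its harmonic vibrations. In electronic energy, -32.3 kcal/mol is computed as the reaction energy of the trifluoromethyl member, -26.5 kcal/mol as that of the 4-(methoxycarbonyl)phenyl member: the trifluoromethyl member is lower in reaction energy by 5.8 kcal/mol. The trifluoromethyl member has a reaction energy of -29.6 kcal/mol in the zero-point-corrected energy, the 4-(methoxycarbonyl)phenyl member one of -23.7 kcal/mol, so that the trifluoromethyl member lies 5.9 kcal/mol lower. On paper, the 4-(methoxycarbonyl)phenyl member's reaction forwards and the trifluoromethyl member's backwards add up to an exchange, whose energy is the 4-(methoxycarbonyl)phenyl member's reaction energy less the trifluoromethyl member's. The step from electronic energy to the zero-point-corrected energy changes the reaction energy of the trifluoromethyl member by +2.7 kcal/mol and that of the 4-(methoxycarbonyl)phenyl member by +2.8 kcal/mol; the difference reads +5.8 kcal/mol in electronic energy and +5.9 kcal/mol in the zero-point-corrected energy and so changes by 0.1 kcal/mol. For 279 counted pairs from 200 reactions of the class, 0.1 kcal/mol is the median size of a difference's change, 2.9 kcal/mol that of a reaction energy's shift; in eight pairs out of ten the change is 0.2 kcal/mol or less; ranking is possible in electronic energy for 191 pairs: in the zero-point-corrected energy the ranking comes out the same in 188, opposite in none, too close to call in 3; this pair is one of the pairs counted for the class. If a further pair from the class is to be judged, the difference in electronic energy serves as the estimate in the zero-point-corrected energy, to within 0.2 kcal/mol eight times out of ten; of the 191 ranked pairs the ranking survives in 188; one reaction energy alone shifts by 2.9 kcal/mol in the median, at least double the 0.1 kcal/mol of a difference; agreement between the two settings is counted; the accuracy of the harmonic treatment is a separate matter. For this pair the rule is off by 0.1 kcal/mol, a miss within the 0.2 kcal/mol that covers eight pairs in ten; in electronic energy as in the zero-point-corrected energy, the lower reaction energy belongs to the trifluoromethyl member.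

How often such an estimate holds was counted on some computed cases of the class; for further cases it may hold less often.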